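Let us begin with what the board shows, before we touch any energy. The reaction as drawn for the 4-bromophenyl member is `[CH:3]#[N+:7][NH-:6].Brc1ccc([C:2]#[CH:8])cc1>>Brc1ccc(-[c:2]2[cH:3][n:7][nH:6][cH:8]2)cc1`. The three-atom partner is `[CH:3]#[N+:7][NH-:6]`, with C3 at one end, N7 in the middle and N6, which carries a hydrogen, at the other end. The alkyne `[CH:8]#[C:2]c1ccc(Br)cc1` has C2 bearing the aryl ring and the terminal carbon C8 bearing only its hydrogen. For the second member we keep the same three-atom partner and draw the alkyne `[CH:8]#[C:2]c1c(F)c(F)c(F)c(F)c1F`. The 4-bromophenyl group on C2 is replaced by a pentafluorophenyl group, and nothing else is touched. Two bonds form, C3-C2 and N6-C8, and a five-membered ring closes. C2-C8 and C3-N7 are drawn as triple bonds on the left and stand inside that ring on the right. The one change sits directly on C2, an atom that gains a bond.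

What would one expect from these structures alone? The forecaster reasoned that the dipole should be the electron-rich partner, feeding its filled frontier orbital into the empty orbital of the alkyne. It expected a group pulling density out of the triple bond to lower that empty orbital and tighten the interaction. The forecaster judged the 4-bromophenyl group to be a mild acceptor. The forecaster thought the pentafluorophenyl group would be a much stronger one. It expected that alkyne to have the lower barrier. The forecaster argued that the aryl ring would pass on its effect only partly, since it stands one bond away from the triple bond. It also guessed a value for the gap between the two barriers.

We fix the convention here: unless the sentence names something else, read every energy as electronic energy at ωB97M-V/def2-TZVP on geometries from B3LYP-D3(BJ)/def2-SVP in the gas phase and every barrier as measured from the separated molecules. Take the order of the two members. The blind forecast that the pentafluorophenyl member would have the lower barrier holds: the barrier in electronic energy above the separated molecules at ωB97M-V/def2-TZVP//B3LYP-D3(BJ)/def2-SVP in the gas phase for the pentafluorophenyl member, 8.0 kcal/mol, is lower than that for the 4-bromophenyl member, 9.6 kcal/mol. The blind forecast of 2.0 kcal/mol for the gap by which the pentafluorophenyl member would lie below the other, both barriers taken in electronic energy above the separated molecules at ωB97M-V/def2-TZVP//B3LYP-D3(BJ)/def2-SVP in the gas phase, came out 0.4 kcal/mol too large, which counts as a hit. Written as a single line on the board, the barrier in electronic energy above the separated molecules at ωB97M-V/def2-TZVP//B3LYP-D3(BJ)/def2-SVP in the gas phase of the 4-bromophenyl member lies 1.6 kcal/mol above that of the pentafluorophenyl member.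

Now we go to the two transition states and take the bonds one at a time. The group stands on C2. The next bond to ask about is C3-C2. In the optimised structures, C3-C2 at the transition state of the 4-bromophenyl member, 2.34 Å, is shorter than that bond at the transition state of the pentafluorophenyl member, 2.41 Å. At the other end of the alkyne, C8 carries only its hydrogen. The bond to ask about there is N6-C8. Here the calculation finds that N6-C8 at the transition state of the pentafluorophenyl member, 2.30 Å, is shorter than that bond at the transition state of the 4-bromophenyl member, 2.36 Å.

Next we ask how far each bond has come. For that, bond orders are Wiberg bond orders in the IAO basis, at B3LYP-D3(BJ)/def2-SVP. Within each member, C3-C2 and N6-C8 are about equally far along at the transition state of the 4-bromophenyl member, and N6-C8 and C3-C2 are about equally far along at the transition state of the pentafluorophenyl member. Across the pair, the two members are about the same in the share of its change in bond order that C3-C2 has made and the share of its change in bond order that N6-C8 has made, all at the transition state. Where on the path do the two saddle points sit? The transition state is early in both members.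

Now the far end of the step, the closed ring with its aryl group on C2. The reaction energy in electronic energy between the separate, relaxed molecules of the two sides at ωB97M-V/def2-TZVP//B3LYP-D3(BJ)/def2-SVP in the gas phase for the 4-bromophenyl member, -110.6 kcal/mol, is higher than that for the pentafluorophenyl member, -113.3 kcal/mol. One more pair of barriers goes on the board. The barrier in electronic energy above the separated molecules at B3LYP-D3(BJ)/def2-SVP in the gas phase for the pentafluorophenyl member, 5.2 kcal/mol, is lower than that for the 4-bromophenyl member, 7.0 kcal/mol. Does the C3-C2 distance at the transition state go along with the barrier here? In this pair the lower barrier in electronic energy above the separated molecules at ωB97M-V/def2-TZVP//B3LYP-D3(BJ)/def2-SVP in the gas phase goes with the longer C3-C2 distance at the transition state.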